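Bonds to make and break in `O=CC[Se:2]CC=O.CC(C)[C:8](=[O:9])[O:6][OH:5]>>O=CC[Se:2](CC=O)=[O:5].CC(C)[C:8]([OH:9])=[O:6]`: Se2-O5 and H5-O9 form, O5-H5 and O5-O6 break. Reading the drawing, the selenide `O=CC[Se:2]CC=O` has Se2 between two carbon chains, each a methylene carrying an aldehyde group. The peracid `CC(C)[C:8](=[O:9])[O:6][OH:5]` has an isopropyl group on C8, and C8 is bonded to O9 by a double bond and to O6 by a single one; from O6 the chain runs on to O5 and ends at H5. O5 leaves O6 and ends on Se2, which gives the selenoxide `O=CC[Se:2](=[O:5])CC=O`. H5 ends on O9, and what remains of the peracid is the carboxylic acid `CC(C)[C:8](=[O:6])[OH:9]`. In that unit C8-O9 drops to a single bond and O6-C8 rises to a double bond.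

The step drawn here, read from left to right, is an oxidation of a selenide to the selenoxide by a peracid.

What I need to pin down for this one saddle point: how high is it? How does that figure change when the energy comes from another level on the same structures? What does a continuum solvent do to it? Where does the path end up? One saddle point can carry several correct barrier numbers, and I want the setting attached to each of them.

The setting, unless another is named: electronic energy, ωB97M-V/def2-TZVP//B3LYP-D3(BJ)/def2-SVP, the gas phase, with a barrier measured from the separated molecules. The saddle point stands at a 17.9 kcal/mol barrier in electronic energy above the separated molecules at ωB97M-V/def2-TZVP//B3LYP-D3(BJ)/def2-SVP in the gas phase.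

Now the same structures, with the energy taken at other levels. With the saddle point and the minima on both sides kept as optimised at B3LYP-D3(BJ)/def2-SVP, the barrier in electronic energy above the separated molecules in the gas phase comes to 6.4 kcal/mol at B3LYP-D3(BJ)/def2-SVP, 21.5 kcal/mol at M06-2X/def2-TZVP, 11.8 kcal/mol at PBE0-D3(BJ)/def2-TZVP, 18.1 kcal/mol at ωB97X-D/def2-TZVP and 17.9 kcal/mol at ωB97M-V/def2-TZVP. Taking the shifts one at a time, going from B3LYP-D3(BJ)/def2-SVP to M06-2X/def2-TZVP//B3LYP-D3(BJ)/def2-SVP, in electronic energy in the gas phase, raises the barrier, counted from the separated molecules, by 15.1 kcal/mol. Next on my list, going from B3LYP-D3(BJ)/def2-SVP to PBE0-D3(BJ)/def2-TZVP//B3LYP-D3(BJ)/def2-SVP, in electronic energy in the gas phase, raises the barrier, counted from the separated molecules, by 5.4 kcal/mol. For the third comparison, going from B3LYP-D3(BJ)/def2-SVP to ωB97X-D/def2-TZVP//B3LYP-D3(BJ)/def2-SVP, in electronic energy in the gas phase, raises the barrier, counted from the separated molecules, by 11.7 kcal/mol.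

Last comes the medium, with two continuum models for each of two solvents, and the geometry's own level as the reference. With the first model of the first solvent, going from the gas phase to a conductor-like polarizable continuum model of acetonitrile at B3LYP-D3(BJ)/def2-SVP, in electronic energy, lowers the barrier, counted from the separated molecules, by 2.2 kcal/mol. Changing only the model, going from the gas phase to the SMD (solvation model based on density) continuum model of acetonitrile at B3LYP-D3(BJ)/def2-SVP, in electronic energy, lowers the barrier, counted from the separated molecules, by 1.6 kcal/mol. Moving to the second solvent, going from the gas phase to a conductor-like polarizable continuum model of toluene at B3LYP-D3(BJ)/def2-SVP, in electronic energy, lowers the barrier, counted from the separated molecules, by 1.1 kcal/mol. With its other model, going from the gas phase to the SMD (solvation model based on density) continuum model of toluene at B3LYP-D3(BJ)/def2-SVP, in electronic energy, moves the barrier, counted from the separated molecules, by 0.4 kcal/mol: the two values count as about the same.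

Where does the step lead? The step shows a -39.5 kcal/mol reaction energy in electronic energy between the minima at the two ends of the path at B3LYP-D3(BJ)/def2-SVP in the gas phase. It has a -41.1 kcal/mol reaction energy in electronic energy between the minima at the two ends of the path at ωB97M-V/def2-TZVP//B3LYP-D3(BJ)/def2-SVP in the gas phase.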